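Which bonds have to be made and broken, named by their atom labels, in `C[C:6]#[CH:2].COc1cccc([S:9][OH:8])c1>>COc1cccc([S@:9]([C:6](C)=[CH2:2])=[O:8])c1`?

The step drawn here, read from left to right, is a syn addition of a sulfenic acid to an alkyne over five centres, giving the vinyl sulfoxide.

C2-H8 and C6-S9 are the new bonds on the product side, and O8-H8 is lost, as H8 passes from O8 to C2. The C2-C6 triple bond of the alkyne stands as a double bond in the product. The sulfur-oxygen single bond of the acid is drawn double in the sulfoxide.

What are the two molecules on the left? One is propyne, a terminal alkyne in which C2 bears a hydrogen and C6 bears a methyl group. The other is a sulfenic acid: S9 is bonded to a carbon of a benzene ring and to O8, and O8 carries H8. The ring also bears a methoxy group, meta to S9.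

What stands on the right? There is one molecule, the vinyl sulfoxide. S9 bears the aryl ring, O8 and C6, and it is drawn as a stereocentre of one sense. C6 carries the methyl group, and C2 is a methylene end with the former H8 as one of its two hydrogens.

Reaction energies are differences between the separate, relaxed molecules of the two sides; the comparison is of electronic energies in the gas phase; one set of geometries, optimised at B3LYP-D3(BJ)/def2-SVP, serves both levels.

For this step the calculation gives a reaction energy of -25.3 kcal/mol at B3LYP-D3(BJ)/def2-SVP and of -29.9 kcal/mol at ωB97M-V/def2-TZVP: a shift of -4.6 kcal/mol.

In this class, with 339 steps counted, shifts run from -5.1 kcal/mol to -2.8 kcal/mol in eight cases of ten, with a median of -4.4 kcal/mol; this step is among those counted and lies inside that span.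

For a further step in this class, the class's rule gives that step's reaction energy at ωB97M-V/def2-TZVP as the one at B3LYP-D3(BJ)/def2-SVP less 4.4 kcal/mol; 1.6 kcal/mol is the margin (how far that span reaches from its median); such a margin covers the move from one level to the other and says nothing of the error left at the second.

This step by the rule: -25.3 kcal/mol less 4.4 kcal/mol comes to -29.7 kcal/mol; the calculation at ωB97M-V/def2-TZVP has -29.9 kcal/mol; the difference, 0.2 kcal/mol, is inside the margin; taken over unchanged, the value at B3LYP-D3(BJ)/def2-SVP would lie 4.6 kcal/mol from the one at ωB97M-V/def2-TZVP.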